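`CC[S@@:7]([S:4][CH2:5]C)=[O:8]`

The ring of reacting atoms at the saddle point has five members, H5, C5, S4, S7 and O8, and the step to keep in mind is `CC[S@@:7]([S:4][CH2:5]C)=[O:8]>>C[CH:5]=[S:4].CC[S:7][OH:8]`. As drawn, from left to right, this step is a syn elimination of a thiosulfinate over five centres, giving a thiocarbonyl compound and a sulfenic acid. Reactant for my notes: `C[CH2:5][S:4][S@@:7](=[O:8])CC`, one molecule, with S4 and S7 joined to each other. S7 is a stereocentre, carries an ethyl group and is double-bonded to O8. S4 carries C5, which bears a methyl group, H5 and one further hydrogen. Bond changes: C5-H5 breaks, S4-S7 breaks, and O8-H5 forms. C5-S4 rises to a double bond, and S7-O8 drops to a single bond. That double bond stands in `C[CH:5]=[S:4]`, with S4 now terminal; in `CC[S:7][OH:8]`, S7 keeps its ethyl group and O8 now bears the former H5. Both barriers count from the reactant at its lowest located minimum, at B3LYP-D3(BJ)/def2-SVP in the gas phase, with geometries and harmonic frequencies of that level; in this class one molecule passes through the saddle point. Zero-point energy is what a molecule's vibrations keep at absolute zero; a barrier takes in its change from starting point to saddle point. This step's barrier is 17.6 kcal/mol in electronic energy and 14.0 kcal/mol with zero-point energy: a correction of -3.6 kcal/mol. 32 steps of the class are counted: their median correction is -3.6 kcal/mol, and four of five run from -3.7 kcal/mol to -3.3 kcal/mol; this step's correction lies inside that range. With only the electronic barrier of a further step in hand: take off 3.6 kcal/mol, keep 0.3 kcal/mol as margin; at least four of five counted steps lay inside. Here: 17.6 kcal/mol less 3.6 kcal/mol leaves 14.0 kcal/mol, against 14.0 kcal/mol computed: 0.0 kcal/mol apart, inside the margin. Oxidised sulfur needs a larger basis than def2-SVP. With the geometries unchanged, a better level, ωB97M-V/def2-TZVP, gives this step an electronic barrier of 27.8 kcal/mol.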